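`C[C:10]#[N+:3][C-:2](c1ccco1)[CH:6]=[C:4](C)[CH3:5]>>C/[CH:10]=[N:3]/[C:2](c1ccco1)=[CH:6]\[C:4](C)=[CH2:5]`

`C[C:10]#[N+:3][C-:2](c1ccccc1F)[CH:6]=[C:4](C)[CH3:5]>>C/[CH:10]=[N:3]/[C:2](c1ccccc1F)=[CH:6]\[C:4](C)=[CH2:5]`

Taken from left to right as drawn, each of the two reactions is a [1,6] shift of hydrogen from a methyl group, cis to the dipole on the far carbon of the vinyl group, to the nitrile carbon of a C-vinyl nitrile ylide, giving a 2-azatriene.

The 2-furyl member and the 2-fluorophenyl member differ in a single group, the one on C2. In the 2-furyl member that group is a ring of five atoms, one of them oxygen, attached through the ring carbon next to the oxygen. In the 2-fluorophenyl member it is a ring of six carbons, with fluorine on the ring carbon next to the point of attachment.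

The left-hand side of each member is the ylide. There C10 carries a methyl group and a triple bond to N3, which bears the formal positive charge. C2, bound to N3, bears the formal negative charge and the vinyl group of C6 and C4, and C4 carries two methyl groups, of which the one at C5 holds H5. The right-hand side of each member is uncharged, with a double bond from C10 to N3 and a methylene end at C5.

In both members the right-hand side has H5-C10 as a new bond, and H5-C5 is lost. C5-C4 rises to a double bond, C6-C2 rises to a double bond, and C4-C6 drops to a single bond.

On each side the changed group stands on C2, an atom of C6-C2. C10 and C5, the atoms that exchange H5, stand at a distance from it: N3 lies between C2 and C10, and C6 and C4 lie between C2 and C5.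

A difference of 1.0 kcal/mol or less is too close to call; above that, the lower reaction energy is the more negative or less positive one; structures are not part of the comparison: reactants and products are those of B3LYP-D3(BJ)/def2-SVP, and so are the harmonic frequencies; the level B3LYP-D3(BJ)/def2-SVP and the gas phase are common to the four reaction energies; right-hand side less left-hand side, taken between the reactant and the product, each at its lowest located minimum: that is either member's reaction energy; the conditions behind a free energy are an ideal gas at 1 atm for each molecule, and 298.15 K.

In electronic energy, -20.5 kcal/mol is computed as the reaction energy of the 2-furyl member, -20.1 kcal/mol as that of the 2-fluorophenyl member, 0.4 kcal/mol from each other: no lower member is named.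

The 2-furyl member has a reaction energy of -18.7 kcal/mol in free energy, the 2-fluorophenyl member one of -17.4 kcal/mol; the two differ by 1.3 kcal/mol, with the 2-furyl member the lower.

Subtracting the 2-furyl member's reaction energy from the 2-fluorophenyl member's gives the energy of a formal exchange: the 2-fluorophenyl member's reaction forwards, the 2-furyl member's backwards.

On going from electronic energy to free energy the reaction energy of the 2-furyl member shifts by +1.8 kcal/mol, the one of the 2-fluorophenyl member by +2.7 kcal/mol; with its sign, the difference is +0.4 kcal/mol before and +1.3 kcal/mol after the change, 0.9 kcal/mol apart.

Within the class (123 counted pairs from 113 reactions), the median shift of a reaction energy is 2.1 kcal/mol in size, the median change of a difference 0.5 kcal/mol; eight in ten differences change by 1.0 kcal/mol or less; 88 pairs can be ranked in electronic energy, and in free energy the ranking is unchanged in 78, reversed in none and lost, as too close, in 10; the pairs counted for the class include this pair.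

For one more pair from the class, estimate the difference in free energy by the one in electronic energy; eight times out of ten the two lie within 1.0 kcal/mol; the lower member stays the lower in 78 of 88 pairs that can be ranked; for a single reaction energy the median shift is 2.1 kcal/mol: at least twice a difference's 0.5 kcal/mol; whether the harmonic treatment is right in itself, these counts do not say.

In this pair the difference changes by 0.9 kcal/mol, within the rule's 1.0 kcal/mol; and a ranking is possible in free energy (the 2-furyl member lower) but not in electronic energy.

How often such an estimate holds was counted on some computed cases of the class; for further cases it may hold less often.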